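Student: How high is the barrier when this amino alcohol splits off propene, and what does the four-atom ring look like at the saddle point?

Here is the problem as it is set. The reaction is `C[N:1](O)[CH2:4][C@H:8](C)[CH2:6]O>>C[CH:8]=[CH2:4].C[N:1](O)[CH2:6]O`. Give the barrier above the reactant and the lengths of C6-N1, C8-C6 and C4-N1 at the transition state. Bond orders (Wiberg, IAO basis) and IAO charges are ours, at B3LYP-D3(BJ)/def2-SVP on the geometries of the RGD1 data set. The saddle point and the energies are that set's own: electronic energies at B3LYP-D3/TZVP in the gas phase, each side as the set optimised it, each molecule on its own. The set assigned the saddle point to this reaction with a trained classifier, and it reports no path followed from it at a DFT level.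

We read the structures before anything else. In the reactant N1 is bonded to C4, C4 to C8 and C8 to C6, and C6 carries a hydroxyl group. In the products N1 and C6 sit in one molecule and C4 and C8 in propene. So C6-N1 forms, C8-C6 breaks, C4-N1 breaks, and C8-C4 rises to a double bond. The reacting atoms N1, C4, C8 and C6 make a ring of four atoms at the transition state.

The forecaster reasoned that breaking two sigma bonds in a four-centre arrangement with poor orbital overlap should cost a very great deal of energy. It reasoned that the lone pair on N1 and the hydroxyl group on C6 would ease this somewhat. The forecaster thought the hydroxyl group would stabilise cation-like character on C6, so that C8-C6 should be strongly stretched. It expected C6-N1 to be partly formed.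

For the height of the saddle point the calculation finds a barrier of 93.9 kcal/mol above the reactant. The blind forecast of 90.0 kcal/mol for the barrier was 3.9 kcal/mol too low. The two sides differ by a reaction energy that comes to 20.5 kcal/mol. For the way back there is a reverse barrier of 73.4 kcal/mol above the separate products.

Now the geometry. The optimised saddle point has lengths of 2.02 Å for C6-N1 and 2.56 Å for C8-C6 and 1.54 Å for C4-N1 at the transition state. On the new bond to nitrogen: the forecast of 2.00 Å for C6-N1 was 0.02 Å too short, which counts as a hit. For the breaking carbon-carbon bond, the forecast of 2.15 Å for C8-C6 was 0.41 Å too short. How far has each bond changed? In bond order, C8-C6 stands at 65% of its change in bond order, C6-N1 stands at 42% of its change in bond order, and C4-N1 stands at 14% of its change in bond order.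

In short: a barrier of 93.9 kcal/mol above the reactant at B3LYP-D3/TZVP; C6-N1 at 2.02 Å and C8-C6 at 2.56 Å and C4-N1 at 1.54 Å at the transition state.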